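Notes to self on `CC(C)[N:5]=[N+:8]=[N-:1].CC/[CH:2]=[CH:7]/C>>CC[C@@H:2]1[N:5](C(C)C)[N:8]=[N:1][C@H:7]1C`. Start with what sits where. N5 carries an isopropyl group, N8 is the middle nitrogen with the formal plus charge, and N1 is the bare end nitrogen with the formal minus charge. On the alkene, C2 carries an ethyl group and C7 a methyl group, trans across the double bond, with one hydrogen on each carbon. N5-C2 forms and N1-C7 forms. C2-C7 drops to a single bond, and N5-N8 drops to a single bond. The drawn product is a ring of five atoms: C2, N5, N8, N1 and C7.

As drawn, from left to right, this step is a 1,3-dipolar cycloaddition of an azide to an alkene.

What would one guess before any numbers? The forecaster reasoned that an alkene with only alkyl groups offers no strong electron push or pull, so no favourable frontier orbital match should lower the barrier. It also thought alkyl groups on both alkene carbons would raise the cost as the two new bonds form. It judged azides poor dipoles for such alkenes and expected a barrier in the upper range for simple alkenes, above those of strained or electron-poor ones. For the reaction energy the forecaster reasoned that two pi bonds are traded for two new sigma bonds, which should release energy. It expected the azide's lost stabilisation and a ring with adjacent lone-pair nitrogens to reduce that gain, and it guessed a moderately exothermic step.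

Now the barrier, convention first: the setting, unless another is named: electronic energy, ωB97M-V/def2-TZVP//B3LYP-D3(BJ)/def2-SVP, the gas phase, with a barrier measured from the separated molecules. The calculation gives the step a barrier of 21.1 kcal/mol at ωB97M-V/def2-TZVP//B3LYP-D3(BJ)/def2-SVP in the gas phase, in electronic energy, above the separated molecules. The blind forecast of 25.0 kcal/mol for the barrier in electronic energy above the separated molecules at ωB97M-V/def2-TZVP//B3LYP-D3(BJ)/def2-SVP in the gas phase was 3.9 kcal/mol too high.

That is the bare electronic energy, and the other kinds come one at a time from here. The first correction brings a barrier of 22.3 kcal/mol at ωB97M-V/def2-TZVP//B3LYP-D3(BJ)/def2-SVP in the gas phase, in electronic energy with zero-point energy, above the separated molecules. Enthalpy comes next, with a barrier of 21.7 kcal/mol at ωB97M-V/def2-TZVP//B3LYP-D3(BJ)/def2-SVP in the gas phase, in enthalpy, above the separated molecules. Free energy gives a barrier of 35.0 kcal/mol at ωB97M-V/def2-TZVP//B3LYP-D3(BJ)/def2-SVP in the gas phase, in free energy (harmonic, 1 atm), above the separated molecules. Switching the standard state gives a barrier of 33.1 kcal/mol at ωB97M-V/def2-TZVP//B3LYP-D3(BJ)/def2-SVP in the gas phase, in free energy (harmonic, 1 M), above the separated molecules.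

Low modes after Grimme: each vibration's entropy lies between that of a harmonic oscillator and that of a free rotor, the softer the vibration the closer to the rotor, while zero-point energy and enthalpy stay harmonic. That treatment gives a barrier of 35.6 kcal/mol at ωB97M-V/def2-TZVP//B3LYP-D3(BJ)/def2-SVP in the gas phase, in free energy (low modes after Grimme, 1 atm), above the separated molecules, and the other standard state gives a barrier of 33.7 kcal/mol at ωB97M-V/def2-TZVP//B3LYP-D3(BJ)/def2-SVP in the gas phase, in free energy (low modes after Grimme, 1 M), above the separated molecules.

All of that counts from the separated molecules. The two partners also form a complex at the reactant end, and counting from it gives a barrier of 24.6 kcal/mol at ωB97M-V/def2-TZVP//B3LYP-D3(BJ)/def2-SVP in the gas phase, in electronic energy, above the complex of the two partners. Free energy from that complex comes to a barrier of 28.9 kcal/mol at ωB97M-V/def2-TZVP//B3LYP-D3(BJ)/def2-SVP in the gas phase, in free energy (harmonic, 1 atm), above the complex of the two partners, and the low-mode treatment gives a barrier of 27.1 kcal/mol at ωB97M-V/def2-TZVP//B3LYP-D3(BJ)/def2-SVP in the gas phase, in free energy (low modes after Grimme, 1 atm), above the complex of the two partners.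

Next question: how far apart do the two zeros lie? Here counted from the complex of the two partners the barrier in electronic energy at B3LYP-D3(BJ)/def2-SVP in the gas phase is 5.0 kcal/mol higher than counted from the separated molecules. The depth of the complex is no sharp number here: in a double-zeta basis close partners borrow each other's basis functions, and that lowers both the complex and the transition state by a few kcal/mol against the separated molecules.

Last, where the step leads. The step has a -22.7 kcal/mol reaction energy at B3LYP-D3(BJ)/def2-SVP in the gas phase, in electronic energy, between the minima at the two ends of the path. It shows a -26.9 kcal/mol reaction energy at ωB97M-V/def2-TZVP//B3LYP-D3(BJ)/def2-SVP in the gas phase, in electronic energy, between the minima at the two ends of the path. It also has a -31.6 kcal/mol reaction energy at ωB97M-V/def2-TZVP//B3LYP-D3(BJ)/def2-SVP in the gas phase, in electronic energy, between the separate, relaxed molecules of the two sides. The blind forecast of -24.0 kcal/mol for the reaction energy in electronic energy between the separate, relaxed molecules of the two sides at ωB97M-V/def2-TZVP//B3LYP-D3(BJ)/def2-SVP in the gas phase was 7.6 kcal/mol too high.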